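What happens in `Clc1ccc(-[c:3]2ccc[c:8]([O:5][CH2:1][CH:7]=[CH2:6])[cH:4]2)cc1>>Clc1ccc([C:3]2=CC=C[C:8](=[O:5])[C@H:4]2[CH2:6][CH:7]=[CH2:1])cc1`, and how high is its barrier?

Take the bonds that have to be made and broken. One bond forms and one breaks: C4-C6 forms, O5-C1 breaks. To see what that means, read the left-hand structure atom by atom. The ether oxygen O5 is bonded to the ring carbon C8 and carries an allyl chain, in which C1 is the methylene bound to oxygen, C7 is the middle carbon and C6 is the terminal methylene of the double bond. C4 is the ring carbon between C8 and C3, and it bears a hydrogen. C3 carries the chlorophenyl group.

The chain therefore changes its point of attachment: it leaves oxygen at C1 and arrives at the ring through its other end, C6. Now count the remaining changes along the chain. C1-C7 rises to a double bond, and C7-C6 drops to a single bond, so the allyl group in the product is attached through C6 and ends in the methylene C1. On the oxygen side, C8-O5 rises to a double bond, which gives a ketone at C8.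

The ring has to accommodate all of this. C4 gains a carbon neighbour and keeps its hydrogen, so it becomes a saturated stereocentre in the product as drawn. C4-C8 drops to a single bond, and C3-C4 drops to a single bond. The benzene ring of the ether has become a cyclohexadienone, with two carbon-carbon double bonds left in the ring, one of them at C3.

All seven changes belong to the same step. At the saddle point, the six atoms C4, C8, O5, C1, C7 and C6 form a ring with a boat shape. C3 lies outside that ring, and so does the bond C3-C4.

No structure was relaxed in a solvent: each number there rests on single points at the gas-phase geometries and is set against the gas phase; energies are electronic, at B3LYP-D3(BJ)/def2-SVP, the barrier counted from the minimum at the reactant end of the path; 0.5 kcal/mol or less counts as about the same.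

In the calculation, the step from the ether to the cyclohexadienone has a barrier of 36.6 kcal/mol in the gas phase.

For acetonitrile, the conductor-like model lowers the barrier by 2.0 kcal/mol; SMD lowers it by 1.3 kcal/mol.

For toluene, the conductor-like model lowers the barrier by 1.0 kcal/mol; SMD lowers it by 0.6 kcal/mol.

Of the two solvents in the conductor-like model, acetonitrile gives the lower barrier, by 1.0 kcal/mol.

The charges are IAO charges.

The labelled atoms are, as drawn, the ring carbons C3, C4 and C8, the ether oxygen O5 and the chain carbons C1, C7 and C6, and at them C4-C6 forms, O5-C1 breaks, C8-O5 and C1-C7 rise to double bonds, and C4-C8, C7-C6 and C3-C4 drop to single bonds.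

The labelled atoms bear 0.21 e more charge, whatever its sign, at the transition state than at the reactant end of the path.

Of every 100 steps computed alike whose labelled atoms bear over 0.10 e more charge, signs aside, at the transition state, acetonitrile in the conductor-like model lowers the barrier in 64, leaves it about the same in 21 and raises it in 15: this step is one of the 64 with the lower barrier; in SMD acetonitrile lowers this step's barrier.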